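Look at the two molecules as drawn, and look at what sits on the atoms that will react. On one side you have the cyclic nitrone `C1CC[CH:9]=[N+:6]([O-:4])C1`, a six-membered ring. C9 carries one hydrogen and one ring methylene, and N6 carries O4 outside the ring, with a formal positive charge on N6 and a formal negative charge on O4. On the other side stands the alkene `C/[CH:2]=[CH:5]\CC#N`, with a cis double bond between C2 and C5. C2 bears a methyl group. C5 bears a cyanomethyl group, and its cyano group stands one carbon away from C5.

What has to happen? C9 and O4 each bond to one alkene carbon, and the product holds a new five-membered ring that contains N6. Which carbon goes where? There lies the fork. In one direction C9-C5 forms and O4-C2 forms, as in `C1CC[CH:9]=[N+:6]([O-:4])C1.C/[CH:2]=[CH:5]\CC#N>>C[C@@H:2]1[O:4][N:6]2CCCC[C@H:9]2[C@@H:5]1CC#N`. In the other direction C9-C2 forms and O4-C5 forms, as in `C1CC[CH:9]=[N+:6]([O-:4])C1.C/[CH:2]=[CH:5]\CC#N>>C[C@H:2]1[C@@H:9]2CCCC[N:6]2[O:4][C@H:5]1CC#N`. On each path C9-N6 drops to a single bond, and so does C2-C5. Each direction comes in an exo and an endo shape. You have four paths, then: the exo methyl-bearing carbon at oxygen path, the exo methyl-bearing carbon at carbon path, the endo methyl-bearing carbon at oxygen path and the endo methyl-bearing carbon at carbon path.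

What would you expect from the structures alone? The forecaster reasoned that the larger cyanomethyl group would prefer the carbon that bonds to the small oxygen. The forecaster argued that the weak electron withdrawal of the cyano group would point the same way. It mistook C9 for the more nucleophilic end, which in a nitrone is the oxygen, and so reasoned that C9 would seek the alkene carbon remote from that group. Paths with C2 bonded to C9 should then have the lower barriers. The forecaster reasoned that the endo arrangement would push both substituents toward the ring methylene groups. It judged that this penalty would outweigh the choice of which carbon bonds where. The forecaster expected that both exo paths would come before both endo paths, and that carbon at the methyl-bearing position would come first within each shape.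

What follows is electronic energy at ωB97M-V/def2-TZVP on geometries from B3LYP-D3(BJ)/def2-SVP in the gas phase, with each barrier counted from the separated molecules, wherever nothing else is named. Now the four barriers. The blind forecast that the barriers would rise in the order the exo methyl-bearing carbon at carbon path, the exo methyl-bearing carbon at oxygen path, the endo methyl-bearing carbon at carbon path and the endo methyl-bearing carbon at oxygen path does not hold: in rising order of the barrier in electronic energy above the separated molecules at ωB97M-V/def2-TZVP//B3LYP-D3(BJ)/def2-SVP in the gas phase: the exo methyl-bearing carbon at oxygen path, 7.1 kcal/mol, and the exo methyl-bearing carbon at carbon path, 7.2 kcal/mol, about the same; the endo methyl-bearing carbon at oxygen path, 11.6 kcal/mol; the endo methyl-bearing carbon at carbon path, 14.0 kcal/mol.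

Take the saddle points one at a time. The calculation finds lengths of 2.22 Å for C9-C5 and 2.06 Å for O4-C2 at the transition state of the exo methyl-bearing carbon at oxygen path. Next to it stand lengths of 2.17 Å for C9-C2 and 2.11 Å for O4-C5 at the transition state of the exo methyl-bearing carbon at carbon path. For the endo shape you get lengths of 2.19 Å for C9-C5 and 2.02 Å for O4-C2 at the transition state of the endo methyl-bearing carbon at oxygen path and lengths of 2.11 Å for C9-C2 and 1.99 Å for O4-C5 at the transition state of the endo methyl-bearing carbon at carbon path.

How do the two exo barriers compare? The barrier in electronic energy above the separated molecules at ωB97M-V/def2-TZVP//B3LYP-D3(BJ)/def2-SVP in the gas phase of the exo methyl-bearing carbon at carbon path and that of the exo methyl-bearing carbon at oxygen path lie 0.1 kcal/mol apart, which counts as about the same. The exo methyl-bearing carbon at oxygen path and the exo methyl-bearing carbon at carbon path lie too close to name a winner. And the endo shape, with oxygen at the methyl-bearing carbon? The barrier in electronic energy above the separated molecules at ωB97M-V/def2-TZVP//B3LYP-D3(BJ)/def2-SVP in the gas phase of the exo methyl-bearing carbon at oxygen path lies 4.5 kcal/mol below that of the endo methyl-bearing carbon at oxygen path. Across the series you have a range of 6.9 kcal/mol between the lowest and the highest value of the barrier in electronic energy above the separated molecules at ωB97M-V/def2-TZVP//B3LYP-D3(BJ)/def2-SVP in the gas phase in the series.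

By bond order is meant the Wiberg bond order in the IAO basis, by charge the IAO charge, at B3LYP-D3(BJ)/def2-SVP. How far have the new bonds come? At the transition state of the exo methyl-bearing carbon at oxygen path, C9-C5 and O4-C2 are about equally far along. At the transition state of the endo methyl-bearing carbon at oxygen path, O4-C2 and C9-C5 are about equally far along, and C9-C2 and O4-C5 are about equally far along at the transition state of the endo methyl-bearing carbon at carbon path. Where along the path do the saddle points stand? The transition state of the exo methyl-bearing carbon at oxygen path is early, and the transition state of the exo methyl-bearing carbon at carbon path is early. The transition state of the endo methyl-bearing carbon at oxygen path is central, and the transition state of the endo methyl-bearing carbon at carbon path is central.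

Now the products. You find a reaction energy on the exo methyl-bearing carbon at oxygen path of -36.9 kcal/mol in electronic energy between the separate, relaxed molecules of the two sides at ωB97M-V/def2-TZVP//B3LYP-D3(BJ)/def2-SVP in the gas phase. Beside it stands a reaction energy on the exo methyl-bearing carbon at carbon path of -38.2 kcal/mol in electronic energy between the separate, relaxed molecules of the two sides at ωB97M-V/def2-TZVP//B3LYP-D3(BJ)/def2-SVP in the gas phase. The endo shape comes to a reaction energy on the endo methyl-bearing carbon at oxygen path of -37.5 kcal/mol in electronic energy between the separate, relaxed molecules of the two sides at ωB97M-V/def2-TZVP//B3LYP-D3(BJ)/def2-SVP in the gas phase. Its partner shows a reaction energy on the endo methyl-bearing carbon at carbon path of -35.8 kcal/mol in electronic energy between the separate, relaxed molecules of the two sides at ωB97M-V/def2-TZVP//B3LYP-D3(BJ)/def2-SVP in the gas phase.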